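In `CC(=O)OC[C:7]1=[C:2](C)[CH2:4][N:8]=[N:1][CH2:3]1>>CC(=O)OC[C:7]([C:2](C)=[CH2:4])=[CH2:3].[N:8]#[N:1]`, two bonds have to break, C4-N8 and C3-N1, and no pair of atoms that starts apart ends up bonded. Everything else is a change of bond order between atoms that stay joined. The reactant `CC(=O)OC[C:7]1=[C:2](C)[CH2:4][N:8]=[N:1][CH2:3]1` is a six-membered ring with two neighbouring nitrogens joined by a double bond and one carbon-carbon double bond on the opposite side. Going round the ring as drawn, N1 is doubly bonded to N8, N8 is attached to the methylene carbon C4, C4 to C2, C2 is doubly bonded to C7, C7 is attached to the methylene carbon C3, and C3 closes the ring onto N1. C2 carries a methyl group, and C7 carries the acetoxymethyl arm, whose ester group stands outside the list of bonds that change. Both bonds that break join a methylene carbon to a nitrogen, yet they are different bonds: C4-N8 lies on the side of the methyl group, and C3-N1 lies on the side of the acetoxymethyl arm. Each methylene carbon loses its nitrogen partner, so its valence has to be made up within the carbon chain: C4-C2 rises to a double bond, and C7-C3 rises to a double bond. C2-C7, the double bond of the ring, drops to a single bond. Each nitrogen loses its carbon partner, and N1-N8 rises to a triple bond. The ring thus comes apart into two molecules: the open-chain diene `[CH2:4]=[C:2](C)[C:7](=[CH2:3])COC(C)=O`, with its two double bonds joined through C2-C7 and with C4 and C3 as methylene ends, and dinitrogen `N#N`.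

Energies are electronic, at B3LYP-D3(BJ)/def2-SVP; the barrier is counted from the minimum at the reactant end of the path; each number in a solvent rests on single points at the gas-phase geometries and is set against the gas phase; 0.5 kcal/mol or less counts as about the same. The calculation assigns this step a barrier of 10.5 kcal/mol in the gas phase. The conductor-like model raises the barrier by 2.6 kcal/mol in acetonitrile and raises it by 1.4 kcal/mol in toluene. SMD raises the barrier by 3.4 kcal/mol in acetonitrile and raises it by 1.8 kcal/mol in toluene. Between the conductor-like model and SMD the barrier differs most for acetonitrile: by 0.8 kcal/mol, SMD's being the higher. By charge is meant the IAO charge. The labelled atoms are the ring atoms as drawn, C2, C3, C4, C7, N1 and N8: at them C4-N8 and C3-N1 break, C4-C2 and C7-C3 rise to double bonds, N1-N8 rises to a triple bond, and C2-C7 drops to a single bond. At the transition state the labelled atoms bear about as much charge, signs aside, as at the reactant end of the path. In every 100 steps computed alike whose labelled atoms bear about as much charge, signs aside, at the transition state, acetonitrile in the conductor-like model lowers the barrier in 55, raises it in 12 and leaves it about the same in 33: this step belongs to the 12 with the higher barrier; in SMD acetonitrile raises this step's barrier.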